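`C=CC[N+:2](=[CH2:5])[O-:4].COC(=O)O[CH:7]=[CH2:6]>>C=CC[N:2]1[CH2:5][C@@H:7](OC(=O)OC)[CH2:6][O:4]1`

`C=CC[N+:2](=[CH2:5])[O-:4].C1CC1[CH:7]=[CH2:6]>>C=CC[N:2]1[CH2:5][C@H:7](C2CC2)[CH2:6][O:4]1`

As drawn, from left to right, either reaction is a 1,3-dipolar cycloaddition of a nitrone to an alkene.

One change separates the two structures: the group on C7. In the methoxycarbonyloxy member, C7 is bound to an oxygen that leads on to a carbonyl carbon and then a methoxy group, which makes this alkene vinyl methyl carbonate. In the cyclopropyl member, C7 is bound to one carbon of a three-membered carbon ring, which makes this alkene vinylcyclopropane. In each alkene, the methylene carbon C6 is double-bonded to C7. The nitrone is the same molecule in both members: N2 has a formal plus charge, bears an allyl group, is double-bonded to the methylene carbon C5, and is singly bonded to O4, which has the formal minus charge. Two bonds form, C5-C7 and O4-C6. C5-N2 drops to a single bond, and C7-C6 drops to a single bond; no bond breaks as drawn. The varied group sits directly on a reacting atom: C7 is one end of the new C5-C7 bond. Each product is a five-membered isoxazolidine ring, running N2, C5, C7, C6, O4 and back to N2. The allyl group stays on N2 with its double bond untouched, and C7 is a stereocentre bearing the varied group.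

The zero of both barriers is the separated molecules; no structure is optimised anew in the solvent model: the geometries are the gas-phase ones; electronic energy and the level B3LYP-D3(BJ)/def2-SVP apply to every barrier here; no lower barrier is named where the two lie within 1.0 kcal/mol.

In the gas phase the barrier is 5.1 kcal/mol for the methoxycarbonyloxy member and 9.1 kcal/mol for the cyclopropyl member, a gap of 4.0 kcal/mol with the methoxycarbonyloxy member as the lower.

The barriers in a conductor-like polarizable continuum model of acetonitrile are 8.5 kcal/mol for the methoxycarbonyloxy member and 11.8 kcal/mol for the cyclopropyl member: the two lie 3.3 kcal/mol apart, and the methoxycarbonyloxy member has the lower barrier.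

Between the gas phase and the conductor-like model of acetonitrile the two barriers move by +3.4 kcal/mol (the methoxycarbonyloxy member) and +2.7 kcal/mol (the cyclopropyl member); taken as the cyclopropyl member's barrier less the methoxycarbonyloxy member's, the gap is +4.0 kcal/mol in the gas phase and +3.3 kcal/mol in the conductor-like model of acetonitrile, a move of 0.7 kcal/mol.

Over 348 counted pairs, made of 443 reactions of this class, the same change of medium moves a barrier by 3.1 kcal/mol in the median and a pair's gap by 0.5 kcal/mol, sizes without sign; eight of ten gaps move by 1.0 kcal/mol or less; of the 252 pairs whose gap is called in the gas phase, the order in the conductor-like model of acetonitrile is the same in 222, the reverse in 2 and too close to call in 28; this pair is one of those counted.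

For a further pair of this class, what the gap is in the gas phase serves as the estimate in the conductor-like model of acetonitrile, and eight of ten stay within 1.0 kcal/mol of that; a single barrier is another matter: its median move, 3.1 kcal/mol, is at least twice the gap's, 0.5 kcal/mol; these numbers are on the change of medium alone, not on how true the continuum model is.

For this pair the gap's move is 0.7 kcal/mol: within the 1.0 kcal/mol that covers eight cases of ten; the methoxycarbonyloxy member has the lower barrier in the gas phase and in the conductor-like model of acetonitrile alike: the order holds.

How often such an estimate holds was counted on some computed cases of the class; for further cases it may hold less often.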